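How far does the barrier of this ring opening shift with the kind of energy it is counted in, and what margin do I keep for a further reaction of its class?

Start with the groups on the reacting atoms, as drawn in `CO[C@@:4]1(CC#N)[CH:3]=[CH:8][C:2]1=O>>CO/[C:4](CC#N)=[CH:3]\[CH:8]=[C:2]=O`. C4 is a ring carbon with two substituents, a methoxy group joined through its oxygen and a cyanomethyl group joined through its methylene carbon. It bears no hydrogen, and it is a stereocentre as drawn. Its two ring neighbours are C3 and C2. C2 is the carbonyl carbon, so it bears the ketone oxygen and no hydrogen. C3 and C8 each bear one hydrogen, and the ring's carbon-carbon double bond joins them. C8 is also bonded to C2, so the ring has four atoms, in the order C4, C3, C8, C2. The cyano group stands at the end of the side chain, one carbon away from C4.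

The step drawn here, read from left to right, is an electrocyclic ring opening of a cyclobutenone to a vinylketene.

Now take the bonds one at a time. One bond breaks, and three others change their order; no two atoms that were apart in the reactant become bonded. The single bond C2-C4 breaks, and that opens the ring. C2-C8 rises to a double bond. C3-C4 rises to a double bond as well. C8-C3 drops to a single bond. The product, `CO/[C:4](=[CH:3]\[CH:8]=[C:2]=O)CC#N`, is an open chain: C2 now bears two double bonds, one to its oxygen and one to C8, and C4 keeps its methoxy and cyanomethyl groups on a new double bond to C3.

B3LYP-D3(BJ)/def2-SVP, gas phase, for energies, geometries and harmonic frequencies alike; in this class one molecule passes through the saddle point, and both barriers count from the reactant at its lowest located minimum. Zero-point energy is what a molecule's vibrations keep at absolute zero; a barrier takes in its change from starting point to saddle point. The barrier goes from 31.5 kcal/mol in electronic energy to 29.7 kcal/mol with zero-point energy: by -1.8 kcal/mol. Four in five of 606 counted reactions of the class show a correction from -1.9 kcal/mol to -1.5 kcal/mol, median -1.7 kcal/mol. For a further reaction of the class: its electronic barrier less 1.7 kcal/mol, margin 0.2 kcal/mol: enough in at least four of five counted reactions. For this reaction the median correction gives 29.8 kcal/mol, the computed barrier 29.7 kcal/mol: a gap of 0.1 kcal/mol, inside the margin.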